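`CC(C)C(=O)[CH:2]=[CH2:1].C[C:4](=[O:6])[O:7][OH:5]>>CC(C)C(=O)[C@@H:2]1[CH2:1][O:5]1.C[C:4]([OH:6])=[O:7]` As drawn, a vinyl ketone bearing an isopropyl group meets peracetic acid and leaves as an epoxy ketone beside acetic acid. The bonds C1-O5, C2-O5 and H5-O6 form, while O5-H5 and O5-O7 break. In the calculation, at either end of the path the molecules lie side by side in one complex.

The Wiberg bond orders (IAO basis, at B3LYP-D3(BJ)/def2-SVP) of the bonds that change, each at the reactant end of the path, at the transition state and at the product end: C1-O5 0.01, 0.42, 0.94; C2-O5 0.01, 0.28, 0.92; H5-O6 0.07, 0.17, 0.74; O5-H5 0.77, 0.69, 0.09; O5-O7 0.97, 0.51, 0.00; O7-C4 1.09, 1.32, 1.73; C1-C2 1.90, 1.45, 0.97; C4-O6 1.75, 1.57, 1.15. O5-O7 is the peroxide link of the peracid and O5-H5 the bond from the same oxygen to its hydrogen; of the bonds that form or break, O5-O7, which breaks, has come furthest at the transition state, 48% of its change in bond order, and O5-H5, which breaks, least, 12%. Over the bonds that form or break (C1-O5, C2-O5, H5-O6, O5-H5 and O5-O7), and not over those that only change their order, the synchronicity at the transition state comes to 0.73; at 1 all of them would have gone through the same share of their change in bond order.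

Again reactant end, transition state, product end of the path: the named atoms' IAO charges, at B3LYP-D3(BJ)/def2-SVP, in e: C1 -0.23, -0.12, -0.05; C2 -0.19, -0.12, 0.03; O5 -0.33, -0.34, -0.36; H5 0.35, 0.35, 0.35; O7 -0.16, -0.33, -0.50; C4 0.51, 0.52, 0.54; O6 -0.44, -0.50, -0.47. O7 is the peroxide oxygen attached to the acyl carbon C4, and it ends as the carbonyl oxygen of acetic acid; the largest shift toward negative charge among the named atoms on the way to the transition state is O7's: 0.17 e. C1 is the terminal methylene carbon of the vinyl group, one bond further from the ketone carbonyl than C2, and it becomes the methylene member of the three-membered epoxide ring; among the named atoms C1 has become more positive by 0.11 e on the way to the transition state, more than any other. The Wiberg orders of an atom's own changing bonds, summed at the reactant end of the path, then at the transition state, then at the product end: O7 (O5-O7 and O7-C4): 2.06, 1.83, 1.73, with a value at the transition state that is neither its lowest nor its highest by as much as 0.10; C1 (C1-O5 and C1-C2): 1.91, 1.87, 1.91, with less than 0.10 between the three. For the transfer of O5 through the transition state with the ketone carbonyl s-cis to the reacting double bond, the computed result is a barrier of 26.4 kcal/mol in electronic energy above the separated molecules at ωB97M-V/def2-TZVP//B3LYP-D3(BJ)/def2-SVP in the gas phase.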